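Two bonds have to break in `O=[N+]([O-])[C:6]1=[C:4](C(F)(F)F)[O:1][C:9](=[O:7])[C:8]1=[O:2]>>[O+:7]#[C-:9].O=[N+]([O-])[C:6]([C:4](C(F)(F)F)=[O:1])=[C:8]=[O:2]`: O1-C9 and C9-C8. No new bond is drawn between separate atoms; the remaining changes are changes of order. Both breaking bonds end at C9, and that carbon leaves with O7 as carbon monoxide. The reactant is a five-membered ring of four carbons and one oxygen. What remains of the ring opens to a chain: O1-C4 rises to a double bond, C6-C4 drops to a single bond, and C8-C6 rises to a double bond. C9-O7 becomes the triple bond of carbon monoxide. C6 keeps its nitro group, C4 keeps its trifluoromethyl group, and C8 ends as the ketene carbon bonded to O2. As drawn, from left to right, this step is a loss of carbon monoxide from a furan-2,3-dione to an alpha-oxoketene.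

How high is the saddle point between these two ends? And where several numbers can be quoted for one and the same saddle point, to which kind of energy, level and medium does each belong, and how far apart do they lie? Throughout this account, the level is ωB97M-V/def2-TZVP//B3LYP-D3(BJ)/def2-SVP in the gas phase and the energies are given in electronic energy, unless something else is named; a barrier is counted from the reactant at its lowest located minimum. On that footing, the step has a 22.1 kcal/mol barrier in electronic energy above the reactant at its lowest located minimum at ωB97M-V/def2-TZVP//B3LYP-D3(BJ)/def2-SVP in the gas phase.

Zero-point energy is the next term to enter, and the step then shows a 19.6 kcal/mol barrier in electronic energy with zero-point energy above the reactant at its lowest located minimum at ωB97M-V/def2-TZVP//B3LYP-D3(BJ)/def2-SVP in the gas phase. Thermal terms lead on to the enthalpy, where the step has a 20.2 kcal/mol barrier in enthalpy above the reactant at its lowest located minimum at ωB97M-V/def2-TZVP//B3LYP-D3(BJ)/def2-SVP in the gas phase. The free energy brings an 18.9 kcal/mol barrier in free energy (harmonic, 1 atm) above the reactant at its lowest located minimum at ωB97M-V/def2-TZVP//B3LYP-D3(BJ)/def2-SVP in the gas phase. A separate treatment of the low modes gives a 19.0 kcal/mol barrier in free energy (low modes after Grimme, 1 atm) above the reactant at its lowest located minimum at ωB97M-V/def2-TZVP//B3LYP-D3(BJ)/def2-SVP in the gas phase. The standard state of a free energy for dissolved species is a fixed reference concentration of each species, where for a gas it is a fixed reference pressure. Referred to that state, the harmonic treatment gives an 18.9 kcal/mol barrier in free energy (harmonic, 1 M) above the reactant at its lowest located minimum at ωB97M-V/def2-TZVP//B3LYP-D3(BJ)/def2-SVP in the gas phase, and the treatment of the low modes gives a 19.0 kcal/mol barrier in free energy (low modes after Grimme, 1 M) above the reactant at its lowest located minimum at ωB97M-V/def2-TZVP//B3LYP-D3(BJ)/def2-SVP in the gas phase.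

Other levels of theory can then be applied to the same geometries: the barrier in electronic energy above the reactant at its lowest located minimum in the gas phase, always with the saddle point and the minima on both sides as optimised at B3LYP-D3(BJ)/def2-SVP, comes to 22.5 kcal/mol at B3LYP-D3(BJ)/def2-SVP, 20.6 kcal/mol at M06-2X/6-311+G(d,p), 23.2 kcal/mol at ωB97X-D/6-311+G(d,p), 24.6 kcal/mol at ωB97X-D/def2-TZVP and 22.1 kcal/mol at ωB97M-V/def2-TZVP. Set against the geometry's own level, going from B3LYP-D3(BJ)/def2-SVP to M06-2X/6-311+G(d,p)//B3LYP-D3(BJ)/def2-SVP, in electronic energy in the gas phase, lowers the barrier, counted from the reactant at its lowest located minimum, by 2.0 kcal/mol, and going from B3LYP-D3(BJ)/def2-SVP to ωB97X-D/6-311+G(d,p)//B3LYP-D3(BJ)/def2-SVP, in electronic energy in the gas phase, moves the barrier, counted from the reactant at its lowest located minimum, by 0.7 kcal/mol, which counts as about the same. In the same comparison, going from B3LYP-D3(BJ)/def2-SVP to ωB97X-D/def2-TZVP//B3LYP-D3(BJ)/def2-SVP, in electronic energy in the gas phase, raises the barrier, counted from the reactant at its lowest located minimum, by 2.1 kcal/mol.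

Going from the gas phase to a conductor-like polarizable continuum model of acetonitrile at B3LYP-D3(BJ)/def2-SVP, in electronic energy, raises the barrier, counted from the reactant at its lowest located minimum, by 1.6 kcal/mol, and going from the gas phase to the SMD (solvation model based on density) continuum model of acetonitrile at B3LYP-D3(BJ)/def2-SVP, in electronic energy, raises the barrier, counted from the reactant at its lowest located minimum, by 2.8 kcal/mol. For the other solvent, going from the gas phase to a conductor-like polarizable continuum model of toluene at B3LYP-D3(BJ)/def2-SVP, in electronic energy, moves the barrier, counted from the reactant at its lowest located minimum, by 0.9 kcal/mol, which counts as about the same, and going from the gas phase to the SMD (solvation model based on density) continuum model of toluene at B3LYP-D3(BJ)/def2-SVP, in electronic energy, raises the barrier, counted from the reactant at its lowest located minimum, by 1.7 kcal/mol.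

The step has a reaction energy in electronic energy between the minima at the two ends of the path at ωB97M-V/def2-TZVP//B3LYP-D3(BJ)/def2-SVP in the gas phase that comes to 4.2 kcal/mol. The path has a reaction energy in electronic energy between the minima at the two ends of the path at B3LYP-D3(BJ)/def2-SVP in the gas phase that comes to 10.7 kcal/mol.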